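`[CH3:8][c:3]1ccc[cH:4][c:1]1-[n:7]1[c:6](c(c(C)[n:5]1)CN(Cc1ncccc1)CCN(C)C)[CH3:2]`

You are looking at a five-membered pyrazole ring and a six-membered benzene ring, joined by the single bond from ring nitrogen N7 to ring carbon C1. Here is the molecule: `[CH3:8][c:3]1ccc[cH:4][c:1]1-[n:7]1[c:6](c(c(C)[n:5]1)CN(Cc1ncccc1)CCN(C)C)[CH3:2]`. The moving part is that bond, N7-C1, and the two rings turn about it. What happens here is the passage of two joined aromatic rings through a common plane. What sits beside the bond? Of the four atoms beside the axis, C3 bears a methyl group, C4 bears a hydrogen, C6 bears a methyl group and N5 is bare. On the pyrazole carbon next to C6 hangs an amine arm, which also carries a pyridine ring. The geometries and energies were obtained with OrbMol v2 (a neural network potential).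

The forecaster saw only the drawing and the motion. Each ring carried one blocking methyl beside the bond, and the forecaster reasoned that the starting form sat close to perpendicular, stopped just short by a little conjugation and a weak contact between the C3 methyl and the N5 lone pair. The chosen flat passage seemed the easier of the two, because the two methyls lay on opposite sides. The C6 methyl pressed against H4 on C4 and was judged the main cost, roughly that of a singly hindered biaryl, while the C3 methyl met only the lone pair of N5, a milder contact. Relief was also counted: the five-membered ring splayed its outer angles, the rings and their linking bond could bend and stretch, and conjugation across N7-C1 repaid part of the lost comfort. The amine arm was taken to buttress the C6 methyl and add a little, though it could otherwise move away. All this pointed the forecaster to a moderate barrier.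

Now hold that forecast against the calculation. Which atoms meet as the rings pass? At the saddle point C6 faces C4 and N5 faces C3. The torsion C6-N7-C1-C3 measures -176° in the transition state. How far do the rings turn along the path? The twist of one ring against the other moves from about 60° through 3° in the transition structure to about 65°. The guess for the twist at the start, 72°, lay about 12° too wide. How tight do the contacts become? Where C6 passes C4, the nearest approach is H2···H4 at 2.00 Å. Where N5 passes C3, the nearest approach is N5···H8 at 2.48 Å. Then turn to the joining bond and the angle beside it. N7-C1 goes from 1.42 Å through 1.43 Å at the saddle to 1.42 Å. The angle N7-C1-C4 keeps the value 119° from start to end. The potential aims to copy ωB97M-V with def2-TZVPD.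

Here the energy enters. Counting starts at the first minimum, with gas-phase electronic energy. The passage demands a climb of 8.1 kcal/mol to the saddle point. The barrier comes from one initial conformer. The guess of 8.0 kcal/mol for the barrier was 0.1 kcal/mol too low. And where does the path finish? The end lies at 0.3 kcal/mol against the start, which counts as level. What of the other way through? The passage with C6 facing C3 was not computed.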